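Which bonds are new and which are gone in the step `FC(F)[C:1]#[N+:7][S-:3].C[C:6]1=[CH:5]CCCC1=O>>C[C@:6]12C(=O)CCC[C@H:5]1[C:1](C(F)F)=[N:7][S:3]2`, and what sits at its reacting atoms?

A difluoromethyl group sits on C1 of `FC(F)[C:1]#[N+:7][S-:3]`, where C1 and N7 are joined by a triple bond; N7 carries a formal positive charge and the terminal sulfur S3 a formal negative charge. The second molecule, `C[C:6]1=[CH:5]CCCC1=O`, is a six-membered cyclic ketone. Its carbon-carbon double bond joins C5 and C6: a methyl group sits on C6, the carbonyl carbon stands next to C6, and C5 carries one hydrogen.

The step drawn here, read from left to right, is a 1,3-dipolar cycloaddition of a nitrile sulfide to an alkene.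

Two bonds form. C1-C5 joins the carbon with the difluoromethyl group to the ring carbon with the hydrogen, and S3-C6 joins the terminal sulfur to the ring carbon with the methyl group. C5-C6 drops to a single bond. C1-N7, drawn triple in the reactant, is drawn double in the product. Neither of these two bonds is lost outright, and the drawing shows no bond that breaks completely. The formal charges on N7 and S3 are absent from the product as drawn, and C5 and C6 are drawn there as stereocentres.

The product, `C[C@@]12SN=C(C(F)F)[C@@H]1CCCC2=O`, is a single bicyclic molecule: a new five-membered ring of one sulfur, one nitrogen and three carbons shares one bond with the six-membered ketone ring.

Geometries, harmonic frequencies and energies are all computed at B3LYP-D3(BJ)/def2-SVP in the gas phase; in this class two molecules become one; for both reaction energies the reactant side's energy is taken off the product side's: a difference between the separate, relaxed molecules of the two sides; 298.15 K, every species an ideal gas at 1 atm. For this step the calculation gives a reaction energy of -48.5 kcal/mol in electronic energy and of -29.9 kcal/mol in free energy: its correction is +18.6 kcal/mol. +16.0 kcal/mol is the entropy term by itself: two freely moving molecules have become one, which trades translation and rotation for vibration; the remaining +2.6 kcal/mol of the correction comes from zero-point energy and thermal enthalpy. Class aside, over 22,021 computed steps in which two molecules become one, none larger than 28 non-hydrogen atoms, the corrections centre on a median of +18.1 kcal/mol, with four in five between +16.1 kcal/mol and +19.7 kcal/mol; so a step of no known class is estimated by its electronic reaction energy plus 18.1 kcal/mol, with 2.0 kcal/mol as the margin. That count is mostly of cycloadditions, though, and a whole class of any kind can lie outside its margin, often at about 15 kcal/mol. +17.5 kcal/mol is the median correction of 792 counted steps of this one class; four in five of them lie from +16.2 kcal/mol to +18.8 kcal/mol; this step lies inside that range. To estimate the reaction energy in free energy of a further step of this class, add 17.5 kcal/mol to its electronic reaction energy and allow 1.3 kcal/mol, that range's farthest reach from its median; what the margin covers is the correction's spread, not the error of a reaction energy. The coarser rule, worked on this step, gives -30.4 kcal/mol where the calculation has -29.9 kcal/mol: 0.5 kcal/mol apart, inside the coarser rule's margin of 2.0 kcal/mol. The class's rule, worked likewise: -48.5 kcal/mol plus 17.5 kcal/mol gives -31.0 kcal/mol, 1.1 kcal/mol from the computed -29.9 kcal/mol, inside the class's margin of 1.3 kcal/mol; of the two the rule by the count of molecules lands nearer. On the same geometries the more reliable ωB97M-V/def2-TZVP gives this step an electronic reaction energy of -56.6 kcal/mol.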